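`CO[C:6]1=[C:4](c2ccccn2)[CH2:9][S:8](=O)(=O)[CH2:5]1>>CO[C:6]([C:4](c1ccccn1)=[CH2:9])=[CH2:5].O=[S:8]=O`

`CO[C:6]1=[C:4](F)[CH2:9][S:8](=O)(=O)[CH2:5]1>>CO[C:6]([C:4](F)=[CH2:9])=[CH2:5].O=[S:8]=O`

Taken from left to right as drawn, the one reaction is a cheletropic loss of sulfur dioxide from a 3-sulfolene to a diene and so is the other.

The group on C4 is the one change: the 2-pyridyl member carries a 2-pyridyl ring there, joined through the ring carbon next to the nitrogen, and the fluoro member carries a fluorine atom. On the left-hand side of each reaction stands one molecule, a five-membered ring of C4, C6, C5, S8 and C9, with two oxygen atoms on S8, a methoxy group on C6 and a double bond between C4 and C6. On the right-hand side stand two molecules: sulfur dioxide, made up of S8 and its two oxygen atoms, and an open chain of four carbons, C9, C4, C6 and C5, with methylene ends at C9 and C5. In both members the C9-S8 and C5-S8 bonds break. C4-C9 rises to a double bond, C5-C6 rises to a double bond, and C4-C6 drops to a single bond. The changed group stands on C4 on both sides, and C4 is itself an atom whose bonds change. On the left-hand side C4 lies next to C9, one of the two carbons bonded to S8, and the group is three bonds from S8. On the right-hand side the group sits on an inner carbon of the diene, next to the methylene end C9 and next to C6, with C5 further off.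

Neither the kind of energy nor the medium changes: each number is an electronic reaction energy in the gas phase; a reaction energy is, for both members, the difference between the separate, relaxed molecules of the two sides, left-hand side subtracted from right-hand side; two reaction energies within 1.0 kcal/mol of each other are too close to call; otherwise the more negative one is named as the lower; structures are not part of the comparison: reactants and products are those optimised at B3LYP-D3(BJ)/def2-SVP for both levels.

At B3LYP/def2-SVP, 3.5 kcal/mol is computed as the reaction energy of the 2-pyridyl member, -7.0 kcal/mol as that of the fluoro member: a difference of 10.5 kcal/mol, and the fluoro member lies lower.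

At B3LYP-D3(BJ)/def2-SVP the reaction energy of the 2-pyridyl member is 10.1 kcal/mol and that of the fluoro member -0.6 kcal/mol; the two differ by 10.7 kcal/mol, with the fluoro member the lower.

The difference, the fluoro member's reaction energy less the 2-pyridyl member's, is itself a reaction energy: that of a formal exchange, the fluoro member's reaction run forwards and the 2-pyridyl member's run backwards.

On going from B3LYP/def2-SVP to B3LYP-D3(BJ)/def2-SVP the reaction energy of the 2-pyridyl member shifts by +6.6 kcal/mol, the one of the fluoro member by +6.4 kcal/mol; that takes the difference from -10.5 kcal/mol to -10.7 kcal/mol: a change of 0.2 kcal/mol.

From 293 reactions of this class 397 pairs were formed and counted: signs aside, the median is 7.8 kcal/mol for a reaction energy's shift and 0.3 kcal/mol for a difference's change, and 0.9 kcal/mol bounds the change in eight pairs out of ten; a lower member is named at B3LYP/def2-SVP in 300 pairs; at B3LYP-D3(BJ)/def2-SVP that member stays lower in 284, gives way in none, and the call is too close in 16; this pair is part of that count.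

On a further pair from this class, the difference at B3LYP-D3(BJ)/def2-SVP can be put equal to the one at B3LYP/def2-SVP, a rule that is off by 0.9 kcal/mol or less eight times out of ten; in 284 of the 300 ranked pairs the lower member stays the same; the 0.3 kcal/mol of a difference compares with 7.8 kcal/mol for a reaction energy on its own: at least double; what is measured is the change of level, not the error of either level.

For this pair the rule is off by 0.2 kcal/mol, a miss within the 0.9 kcal/mol that covers eight pairs in ten; the fluoro member stays the lower member, at B3LYP/def2-SVP and at B3LYP-D3(BJ)/def2-SVP.

How often such an estimate holds was counted on some computed cases of the class; for further cases it may hold less often.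

Oxidised sulfur needs a larger basis than def2-SVP. With the geometries unchanged, a better level, ωB97M-V/def2-TZVP, gives reaction energies of +17.5 kcal/mol for the 2-pyridyl member and +9.5 kcal/mol for the fluoro member. In electronic energy the step for the fluoro member is therefore uphill, not downhill.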